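In `C[B:8](C)[C@H:7]1[CH:9]=[CH:1][CH:4]=[C:2]1c1cccc(Cl)c1>>C[B:8](C)[C@@H:9]1[CH:7]=[C:2](c2cccc(Cl)c2)[CH:4]=[CH:1]1` the bond to be made is B8-C9 and the bond to be broken is B8-C7. The step drawn here, read from left to right, is a [1,5]-sigmatropic shift of a boryl group around a cyclopentadiene ring.

What is the reactant? It is a cyclopentadiene ring of five carbons, C7, C9, C1, C4 and C2, with C7 as its one saturated member. C7 bears one hydrogen and the dimethylboryl group, through B8. The two double bonds of the ring are C9-C1 and C4-C2, joined by the single bond C1-C4. C2 bears a phenyl ring with a chlorine meta to the point of attachment, and C9, C1 and C4 each bear one hydrogen.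

Where does the boron stand relative to its new carbon? C7 and C9 are direct neighbours in the ring, and B8 is bonded to C7 alone among the ring atoms. B8 bears two methyl groups on both sides of the arrow. Reactant and product are isomers: no atom enters or leaves.

What must the other ring bonds do? The single bond C7-C2 rises to a double bond, and the single bond C1-C4 rises to a double bond. C9-C1 drops to a single bond, and C4-C2 drops to a single bond.

What is new in the product, `C[B:8](C)[C@H:9]1[CH:1]=[CH:4][C:2](c2cccc(Cl)c2)=[CH:7]1`? C9 is now the saturated member of the ring and bears B8 and its hydrogen, while C7 bears a hydrogen alone. The chlorophenyl group stays on C2, and C7 now stands between C2 and the carbon that bears the boron.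

Geometries from B3LYP-D3(BJ)/def2-SVP; on them electronic energies in the gas phase, barriers from the reactant at its lowest located minimum.

Between B3LYP-D3(BJ)/def2-SVP and B3LYP-D3(BJ)/def2-TZVP this step's barrier moves by +0.7 kcal/mol: from 5.0 kcal/mol to 5.7 kcal/mol.

Its class, 44 steps computed alike, has a median of +0.7 kcal/mol for that change, with eight of ten from +0.3 kcal/mol to +0.8 kcal/mol: this step lies inside that span.

In eight of ten or more of these steps the class's median, added to the barrier at B3LYP-D3(BJ)/def2-SVP, gave the barrier at B3LYP-D3(BJ)/def2-TZVP to within 0.4 kcal/mol: on a next step of the class computed alike allow for that much.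

For this step too the sum came within the allowance: 5.7 kcal/mol, 0.0 kcal/mol from its barrier at B3LYP-D3(BJ)/def2-TZVP; taken as it is, the barrier at B3LYP-D3(BJ)/def2-SVP misses that at B3LYP-D3(BJ)/def2-TZVP by 0.7 kcal/mol; this step is itself among the 44 steps counted.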